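`CO[C:8](=[O:1])[CH-:7][N+:2]#[C:4]CC(C)C`

Nothing here gets taken on trust, so start with the bonds. The bond to be made is C4-O1; the drawing has none to be broken. Check that against the structures: `CO[C:8](=[O:1])[CH-:7][N+:2]#[C:4]CC(C)C>>CO[c:8]1[o:1][c:4](CC(C)C)[n:2][cH:7]1`. The step drawn here, read from left to right, is a ring closure of a C-acyl nitrile ylide to an oxazole.

Read the left side atom by atom. N2 carries the formal plus charge and C7, which bears one hydrogen, the formal minus charge. C7 is bonded to N2 on one side and to C8 on the other. C8 holds the methoxy group and O1, and C4, bonded to N2, holds the branched alkyl chain. So O1 and C4 are the two ends of one open chain of atoms, and joining them closes it. Count the ring on the right: it has five members. The hydrogen stays on C7 in both drawings, the methoxy group stays on C8, and the alkyl chain stays on C4.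

The other bonds of that chain deserve suspicion too. On the left, C4-N2 is drawn triple, C8-O1 double and C7-C8 single; on the right, all of them lie in the ring.

The calculation has to speak now, and its terms have to be fixed. The level is B3LYP-D3(BJ)/def2-SVP in the gas phase, the energies are given in electronic energy and a barrier is counted from the minimum at the reactant end of the path, unless something else is named. By bond order is meant the Wiberg bond order in the IAO basis, by charge the IAO charge.

C4 and O1 are the pair to watch. How far apart do they stand? The point at 1% of the stretch of the path in which the bonds change has an electronic energy at B3LYP-D3(BJ)/def2-SVP in the gas phase of 6.9 kcal/mol above the minimum at the reactant end of the path, with 2.56 Å for C4-O1 (bond order 0.10).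

Now the top of the path. Where does the transition state lie? The transition state comes at 36% of the stretch of the path in which the bonds change.

One figure from one level is still one figure. How high is that transition state? The calculation gives a barrier of 8.8 kcal/mol above the minimum at the reactant end of the path, in electronic energy at B3LYP-D3(BJ)/def2-SVP in the gas phase. Beside it stands a barrier of 6.2 kcal/mol above the minimum at the reactant end of the path, in electronic energy at ωB97M-V/def2-TZVP//B3LYP-D3(BJ)/def2-SVP in the gas phase.

A sceptic also wants the state of the new bond at that summit. How far has C4-O1 come there? At the transition state the forming bond stands at 21% of its change in bond order; under 40% counts as early and over 60% as late, so it is early; the per cent of the stretch measures something else, the place on the way.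

Back to C4 and O1: how close are they now? The point at 50% of the stretch of the path in which the bonds change has an electronic energy at B3LYP-D3(BJ)/def2-SVP in the gas phase of 7.9 kcal/mol above the minimum at the reactant end of the path, with 2.02 Å for C4-O1 (bond order 0.40). At 50% of that stretch the path is not yet at its end: the energy there lies 26.8 kcal/mol above the minimum at the product end of the path. For the whole step the calculation has a -18.9 kcal/mol reaction energy between the minima at the two ends of the path, in electronic energy at B3LYP-D3(BJ)/def2-SVP in the gas phase.

Where along the stretch does C4-O1 pass the middle of its change? C4-O1 is half changed at 62% of the stretch of the path in which the bonds change. Along the path the bonds change in one stage. On the same geometries the more reliable ωB97M-V/def2-TZVP gives this step a reaction energy of -26.9 kcal/mol.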